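`Fc1ccc([C:8]#[N+:5][O-:1])cc1.C[C:6]#[CH:9]>>C[c:6]1[o:1][n:5][c:8](-c2ccc(F)cc2)[cH:9]1`

`CC[C:8]#[N+:5][O-:1].C[C:6]#[CH:9]>>CC[c:8]1[n:5][o:1][c:6](C)[cH:9]1`

One class holds both reactions shown: taken from left to right as drawn, either one is a 1,3-dipolar cycloaddition of a nitrile oxide to an alkyne.

One change separates the two: the 4-fluorophenyl member has a 4-fluorophenyl group on C8, and the ethyl member has an ethyl group there. Left-hand side in both: a nitrile oxide, the chain C8-N5-O1, with a triple bond C8-N5, a positive formal charge on N5 and a negative one on O1, plus propyne, with a triple bond C6-C9, a methyl group on C6 and a hydrogen on C9. Right-hand side in both: one neutral molecule, with a five-membered ring running O1, C6, C9, C8, N5 and back to O1. New on the right are C8-C9 and O1-C6, two bonds that the left-hand side lacks. Nothing is severed outright. C8-N5 drops to a double bond and C9-C6 drops to a double bond in the ring as drawn, and the formal charges are gone. Note for later: the changed group sits directly on C8, an atom whose bonds change, on both sides. On the left it is bonded to the nitrile oxide carbon, and on the right to the ring carbon between N5 and C9.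

The same structures, those optimised in the gas phase, are used in both media; what is compared throughout is the electronic reaction energy at B3LYP-D3(BJ)/def2-SVP; two reaction energies within 1.0 kcal/mol of each other are too close to call; otherwise the more negative one is named as the lower; both reaction energies are defined alike: the difference between the separate, relaxed molecules of the two sides, with the left-hand side subtracted.

The 4-fluorophenyl member has a reaction energy of -82.0 kcal/mol in the gas phase, the ethyl member one of -81.6 kcal/mol; the two differ by 0.4 kcal/mol: too close to call.

Taken in a conductor-like polarizable continuum model of acetonitrile, the reaction energy is -80.4 kcal/mol in the 4-fluorophenyl member's case and -79.2 kcal/mol in the ethyl member's; the difference comes to 1.2 kcal/mol, and the lower value belongs to the 4-fluorophenyl member.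

Subtracting the 4-fluorophenyl member's reaction energy from the ethyl member's gives the energy of a formal exchange: the ethyl member's reaction forwards, the 4-fluorophenyl member's backwards.

Putting the conductor-like model of acetonitrile in place of the gas phase shifts the 4-fluorophenyl member's reaction energy by +1.6 kcal/mol and the ethyl member's by +2.4 kcal/mol; the difference was +0.4 kcal/mol and becomes +1.2 kcal/mol: a change of 0.8 kcal/mol.

The count for this class covers 101 pairs built from 82 reactions: this change of medium shifts a reaction energy by 2.1 kcal/mol and the difference within a pair by 0.4 kcal/mol, median sizes; in eight pairs out of ten the difference changes by at most 0.9 kcal/mol; 61 pairs can be ranked in the gas phase, and in the conductor-like model of acetonitrile the ranking is unchanged in 55, reversed in none and lost, as too close, in 6; this pair was itself counted.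

In the case of one more pair from this class, the difference in the gas phase is kept as the estimate in the conductor-like model of acetonitrile, with 0.9 kcal/mol either way covering eight cases out of ten; in 55 of the 61 ranked pairs the lower member stays the same; one reaction energy alone shifts by 2.1 kcal/mol in the median, at least double the 0.4 kcal/mol of a difference; what is measured is the change of medium, not the error of the continuum model.

This pair: a change of 0.8 kcal/mol in the difference, within the 0.9 kcal/mol that covers eight pairs in ten; in the gas phase no lower member can be named, while in the conductor-like model of acetonitrile the 4-fluorophenyl member lies lower.

How often such an estimate holds was counted on some computed cases of the class; for further cases it may hold less often.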